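`C[Si](C)(C)C[C:3]1=[CH:4][CH2:1][N:9]=[N:6][C@H:7]1C`

Notes to self on this step. C7 carries a methyl group and sits next to C3, which carries the trimethylsilylmethyl group. N6 and N9 are the azo unit of a six-membered ring, with N6 bonded to C7 and N9 bonded to the ring methylene C1. The ring carbon-carbon double bond is C3-C4.

The step as drawn: `C[Si](C)(C)C[C:3]1=[CH:4][CH2:1][N:9]=[N:6][C@H:7]1C>>C[Si](C)(C)C/[C:3](=[CH:7]/C)[CH:4]=[CH2:1].[N:6]#[N:9]`.

The step drawn here, read from left to right, is a retro-Diels-Alder loss of dinitrogen from a 3,6-dihydropyridazine to a diene.

Reading the two sides, C7-N6 and C1-N9 break. C7-C3 and C4-C1 rise to double bonds, C3-C4 drops to a single bond, and N9-N6 rises to a triple bond.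

The forecaster reasoned that the cost of breaking the two carbon-nitrogen bonds would be paid by the new nitrogen-nitrogen triple bond and by two conjugated carbon-carbon double bonds replacing one ring double bond. It concluded that the products should lie below the reactant, even before counting the entropy of the released gas molecule. The barrier was expected to be eased because the leaving fragment would already be close to a stable molecule and the ring would be flexible enough to reach the transition geometry. The methyl and silylmethyl groups were expected to take a little more off it.

Now the height of the climb. Energies are given in electronic energy at ωB97M-V/def2-TZVP//B3LYP-D3(BJ)/def2-SVP in the gas phase, unless something else is named, and a barrier is counted from the reactant at its lowest located minimum.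

The step has to clear a barrier in electronic energy above the reactant at its lowest located minimum at ωB97M-V/def2-TZVP//B3LYP-D3(BJ)/def2-SVP in the gas phase that comes to 17.2 kcal/mol.

The blind forecast of 30.0 kcal/mol for the barrier in electronic energy above the reactant at its lowest located minimum at ωB97M-V/def2-TZVP//B3LYP-D3(BJ)/def2-SVP in the gas phase lies 12.8 kcal/mol over the calculated value.

Next, the kinds of energy, starting from that bare electronic value. Zero-point energy is the vibrational energy that a molecule keeps even in the lowest state of each of its modes. With it included, the calculation has a barrier in electronic energy with zero-point energy above the reactant at its lowest located minimum at ωB97M-V/def2-TZVP//B3LYP-D3(BJ)/def2-SVP in the gas phase that comes to 15.2 kcal/mol. Enthalpy comes next, with a barrier in enthalpy above the reactant at its lowest located minimum at ωB97M-V/def2-TZVP//B3LYP-D3(BJ)/def2-SVP in the gas phase that comes to 15.4 kcal/mol. Harmonic free energy gives a barrier in free energy (harmonic, 1 atm) above the reactant at its lowest located minimum at ωB97M-V/def2-TZVP//B3LYP-D3(BJ)/def2-SVP in the gas phase that comes to 15.3 kcal/mol. The low-mode treatment after Grimme gives a barrier in free energy (low modes after Grimme, 1 atm) above the reactant at its lowest located minimum at ωB97M-V/def2-TZVP//B3LYP-D3(BJ)/def2-SVP in the gas phase that comes to 15.1 kcal/mol.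

Then the standard state. The harmonic treatment there has a barrier in free energy (harmonic, 1 M) above the reactant at its lowest located minimum at ωB97M-V/def2-TZVP//B3LYP-D3(BJ)/def2-SVP in the gas phase that comes to 15.3 kcal/mol. The low-mode treatment there has a barrier in free energy (low modes after Grimme, 1 M) above the reactant at its lowest located minimum at ωB97M-V/def2-TZVP//B3LYP-D3(BJ)/def2-SVP in the gas phase that comes to 15.1 kcal/mol.

Where does the count start? Taking the path's own end as zero yields a barrier in electronic energy above the minimum at the reactant end of the path at ωB97M-V/def2-TZVP//B3LYP-D3(BJ)/def2-SVP in the gas phase that comes to 17.2 kcal/mol.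

And where does the step lead? The step has a reaction energy of -33.6 kcal/mol in electronic energy between the minima at the two ends of the path at ωB97M-V/def2-TZVP//B3LYP-D3(BJ)/def2-SVP in the gas phase. The calculation also has a reaction energy of -29.8 kcal/mol in electronic energy between the minima at the two ends of the path at B3LYP-D3(BJ)/def2-SVP in the gas phase. The two sides show a reaction energy of -33.8 kcal/mol in electronic energy between the separate, relaxed molecules of the two sides at ωB97M-V/def2-TZVP//B3LYP-D3(BJ)/def2-SVP in the gas phase. On the energy released: the blind forecast of -48.0 kcal/mol for the reaction energy in electronic energy between the separate, relaxed molecules of the two sides at ωB97M-V/def2-TZVP//B3LYP-D3(BJ)/def2-SVP in the gas phase lies 14.2 kcal/mol under the calculated value.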